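Question: formamide and N-methylethylamine can add to one another in two ways; what does each channel change, how does each saddle point look, and how high are the two barriers?

Read the drawn structures first. The amide `N[CH:3]=[O:8]` has a carbonyl carbon C3 that bears an amino group, one hydrogen and the doubly bonded oxygen O8. The amine `CNC[CH3:1]` has a nitrogen that bears one hydrogen, a methyl group and an ethyl group. In the labels of channel 2, C1 is the terminal methyl carbon of that ethyl group, and H1 is one of its hydrogens. In the labels of channel 1, `C[NH:5][CH2:6]C`, N5 is the amine nitrogen and C6 is the methylene carbon bonded to it.

Channel 2 is `N[CH:3]=[O:8].CNC[CH3:1]>>CNC[CH2:1][CH:3](N)[OH:8]`. C3-C1 forms, O8-H1 forms, C1-H1 breaks, and C3-O8 drops to a single bond. Channel 1 is `C[NH:5][CH2:6]C.N[CH:3]=[O:8]>>C[NH:5][CH:3](N)[O:8][CH2:6]C`. N5-C3 forms, C6-O8 forms, C6-N5 breaks, and C3-O8 again drops to a single bond. In both channels the reacting atoms form a ring of four atoms at the transition state, and each gives one molecule.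

From the structures alone, the forecaster reasoned that the lone pair on the amine nitrogen would be a good nucleophile toward the amide carbon. It reasoned that negative charge would build up on the oxygen, and that this push and pull would stabilise the transition state of channel 1. For channel 2 the forecaster argued that a strong aliphatic bond to hydrogen would have to be given up, and that the new carbon-carbon bond would gain little from charge stabilisation. The forecaster expected that channel 1 would lie clearly below channel 2.

On conventions, unless something else is named, an energy here is an electronic energy at B3LYP-D3/TZVP in the gas phase, and a barrier is counted from the separate reactants, each as the data set optimised it on its own. The energies are the RGD1 data set's own, at B3LYP-D3/TZVP; the set assigned each saddle point to its reaction with a trained classifier and reports no path followed from any of them at a DFT level; bond orders and charges are ours, at B3LYP-D3(BJ)/def2-SVP on the data set's geometries. As to which barrier lies below the other, the blind forecast that channel 1 would have the lower barrier holds: the barrier in electronic energy at B3LYP-D3/TZVP in the gas phase (above the separate reactants, each as the data set optimised it on its own) on channel 1, 70.9 kcal/mol, is lower than that on channel 2, 77.3 kcal/mol. The blind forecast of 14.0 kcal/mol for the gap by which channel 1 would lie below the other, both barriers taken in electronic energy at B3LYP-D3/TZVP in the gas phase (above the separate reactants, each as the data set optimised it on its own), came out 7.6 kcal/mol too large.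

Now each saddle point in turn; bond orders are Wiberg bond orders in the IAO basis and charges are IAO charges, at B3LYP-D3(BJ)/def2-SVP on the data set's geometries. The optimised geometry of channel 2 has lengths of 2.54 Å for C3-C1 and 1.05 Å for O8-H1 and 1.82 Å for C1-H1 at the transition state of channel 2. Among its bonds, at the transition state of channel 2, O8-H1 is further along than C3-C1, and C1-H1 is further along than C3-C1 at the transition state of channel 2. Its charges show C1 with a charge of -0.63 e at the transition state of channel 2, H1 with a charge of 0.33 e and O8 with a charge of -0.49 e. As a whole, the transition state of channel 2 is central.

Channel 1 shows lengths of 1.49 Å for N5-C3 and 2.17 Å for C6-O8 and 2.18 Å for C6-N5 at the transition state of channel 1. Here at the transition state of channel 1, N5-C3 is further along than C6-N5, and C6-N5 is further along than C6-O8 at the transition state of channel 1. The charges there include O8 with a charge of -0.63 e at the transition state of channel 1, C6 with a charge of -0.07 e and N5 with a charge of -0.29 e. In the calculation the transition state of channel 1 is late.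

For the two product sides, the reaction energy in electronic energy at B3LYP-D3/TZVP in the gas phase (between the molecules of the two sides, each as the data set optimised it on its own) on channel 1, 7.3 kcal/mol, is higher than that on channel 2, 3.1 kcal/mol.

What remains is the outcome. Between the two barriers told, the barrier in electronic energy at B3LYP-D3/TZVP in the gas phase (above the separate reactants, each as the data set optimised it on its own) of channel 2 lies 6.4 kcal/mol above that of channel 1. No winner is named among these channels: the data set holds further channels from this reactant that are not told here.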